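`COC(=O)[C:1]1=[C:8](OC(C)C)[O:4][C:10](=[O:5])[C:3]1=[O:9]`

Nothing new to make and two bonds to break, O4-C10 and C10-C3, in `COC(=O)[C:1]1=[C:8](OC(C)C)[O:4][C:10](=[O:5])[C:3]1=[O:9]>>COC(=O)[C:1]([C:8](OC(C)C)=[O:4])=[C:3]=[O:9].[C-:10]#[O+:5]`. As drawn, from left to right, this step is a loss of carbon monoxide from a furan-2,3-dione to an alpha-oxoketene.

The reactant is a five-membered ring of C1, C8, O4, C10 and C3, with O4 as its one ring oxygen. C1 and C8 share the ring's carbon-carbon double bond. C1 also carries the methyl ester group, and C8 carries an isopropoxy group besides O4. C10 is the lactone carbonyl carbon, double-bonded to O5 and single-bonded to O4 and C3. C3 is a ketone carbon, double-bonded to O9 and single-bonded to C1 and C10.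

Both breaking bonds end at C10, so that carbon leaves the ring with O5 as free carbon monoxide, drawn with a formal minus on C10, a formal plus on O5 and C10-O5 as a triple bond. In the other product, O4 is a carbonyl oxygen: O4-C8 rises to a double bond, and C8 is now the carbonyl carbon of an isopropyl ester group. C1-C8 drops to a single bond. C3-C1 rises to a double bond, and C1, C3 and O9 form the ketene unit. C1 has three partners in the product: C3, C8 and the carbonyl carbon of the methyl ester group.

Every structure stays as optimised in the gas phase; a solvent model changes the energy alone; the barriers told here are electronic energies, all at B3LYP-D3(BJ)/def2-SVP; each barrier stands above the reactant at its lowest located minimum. This step's barrier stands at 20.7 kcal/mol in the gas phase and at 25.6 kcal/mol in a conductor-like polarizable continuum model of acetonitrile, a shift of +4.9 kcal/mol with the change of medium. In the class as counted, 368 steps, the median shift of the barrier is +3.1 kcal/mol; eight of ten lie between +1.8 kcal/mol and +3.7 kcal/mol; this step is one of the counted; it lies above that span. If a further step of this class is in question, the estimate of the barrier in the conductor-like model of acetonitrile is the value in the gas phase plus 3.1 kcal/mol, the margin being 1.3 kcal/mol, the farthest that the span runs from its median; the margin is as wide as the shift scatters in the class and says nothing of a model's accuracy. Worked through for this step, 20.7 kcal/mol plus 3.1 kcal/mol equals 23.8 kcal/mol, beside 25.6 kcal/mol computed in the conductor-like model of acetonitrile, a distance of 1.8 kcal/mol, outside the margin; without the 3.1 kcal/mol of the rule the gap is 4.9 kcal/mol.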